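`C[C@H:3]1[CH:8]=[C:9](c2cccc(Cl)c2)[CH2:1][S:2]1(=O)=O>>C/[CH:3]=[CH:8]/[C:9](c1cccc(Cl)c1)=[CH2:1].O=[S:2]=O`

`CC(=O)OC[C:9]1=[CH:8][C@H:3](C)[S:2](=O)(=O)[CH2:1]1>>CC(=O)OC[C:9](/[CH:8]=[CH:3]/C)=[CH2:1].O=[S:2]=O`

The pair shown is made of two reactions of a single class: from left to right as drawn, a cheletropic loss of sulfur dioxide from a 3-sulfolene to a diene each time.

The single change between the two structures is the group on C9: the 3-chlorophenyl member has a benzene ring there, bonded to C9 through one ring carbon, with the chlorine meta to that carbon, and the acetoxymethyl member has a methylene carbon bonded to C9, with the acetate oxygen on that methylene. Each left-hand side is one molecule, a five-membered ring that holds a sulfur atom bearing two oxygens. Each right-hand side is two molecules, an open-chain diene and sulfur dioxide. The bond changes are the same in both members. Two bonds break, C3-S2 and C1-S2, and the ring is gone. C3-C8 rises to a double bond, drawn trans, and C9-C1 rises to a double bond. C8-C9 drops to a single bond. C3, a stereocentre on the left-hand side, bears its methyl group on an alkene carbon on the right-hand side. The changed group stands directly on C9, an atom whose bonds change, on both sides of each reaction. On the left C9 is a ring atom between C8 and C1, and S2 is bonded to C1, one atom further along. On the right C9 is an inner carbon of the diene, joined to C8 and to the terminal C1.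

A difference of 1.0 kcal/mol or less is too close to call; above that, the lower reaction energy is the more negative or less positive one; the level B3LYP-D3(BJ)/def2-SVP and electronic energy are common to the four reaction energies; in the solvent model no structure is relaxed again: reactants and products stand as optimised in the gas phase; both reaction energies are defined alike: the difference between the separate, relaxed molecules of the two sides, with the left-hand side subtracted.

The reaction energies in the gas phase are 9.9 kcal/mol (the 3-chlorophenyl member) and 8.8 kcal/mol (the acetoxymethyl member): a difference of 1.1 kcal/mol, and the acetoxymethyl member lies lower.

The 3-chlorophenyl member's reaction energy in a conductor-like polarizable continuum model of toluene amounts to 12.1 kcal/mol, the acetoxymethyl member's to 10.6 kcal/mol; the difference comes to 1.5 kcal/mol, and the lower value belongs to the acetoxymethyl member.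

The acetoxymethyl member's reaction energy less the 3-chlorophenyl member's equals the energy of an exchange on paper, in which the acetoxymethyl member's reaction runs forwards and the 3-chlorophenyl member's backwards.

From the gas phase to the conductor-like model of toluene, +2.2 kcal/mol is the shift of the 3-chlorophenyl member's reaction energy and +1.8 kcal/mol that of the acetoxymethyl member's; the difference reads -1.1 kcal/mol in the gas phase and -1.5 kcal/mol in the conductor-like model of toluene and so changes by 0.4 kcal/mol.

In this class, where 365 pairs of 285 reactions are counted, 0.2 kcal/mol is the median size of a difference's change, 1.7 kcal/mol that of a reaction energy's shift; in eight pairs out of ten the change is 0.5 kcal/mol or less; for the 269 pairs that can be ranked in the gas phase, the ranking in the conductor-like model of toluene is the same in 262, reversed in none and too close to call in 7; this pair is part of that count.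

Looking ahead to the next pair of this class, the difference in the conductor-like model of toluene can be put equal to the one in the gas phase, a rule that is off by 0.5 kcal/mol or less eight times out of ten; in 262 of the 269 ranked pairs the lower member stays the same; the 0.2 kcal/mol of a difference compares with 1.7 kcal/mol for a reaction energy on its own: at least double; the accuracy of the continuum model is not what these counts test.

For this pair the rule is off by 0.4 kcal/mol, a miss within the 0.5 kcal/mol that covers eight pairs in ten; the ranking is the same both times: the acetoxymethyl member lies lower in the gas phase and in the conductor-like model of toluene.

How often such an estimate holds was counted on some computed cases of the class; for further cases it may hold less often.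

With the geometries unchanged, a better level, ωB97M-V/def2-TZVP, gives gas-phase reaction energies of +17.9 kcal/mol for the 3-chlorophenyl member and +17.7 kcal/mol for the acetoxymethyl member.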